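How high is the barrier for this turn? I go to the drawing. `C1CCCC1NS(=O)(c1cc([cH:2][c:4](c1C)[NH:1][C:5](CCC)=[O:3])-c1csc([nH]1)=O)=O` I see the carbonyl carbon C5, bonded to O3, to a propyl chain and to N1. N1 carries H1 and the ring carbon C4. The benzene ring holds a methyl group, a sulfonyl group with a cyclopentyl on its nitrogen, and a sulfur-containing heterocycle. The moving part is C5-N1. What happens here is a rotation around the carbon-nitrogen bond in an N-aryl amide. Before the turn C4 stands on the side of O3, and after the turn H1 does. OrbMol v2 (a neural network potential) yielded the energies and coordinates.

Given the structures, the kind of step and a remark on the starting form, and no number, the forecaster traced the partial double bond in C5-N1 to the nitrogen lone pair feeding the carbonyl. It judged the end form less stable, as the ring and the propyl chain crowded each other and the contact between the ortho ring hydrogen on C2 and O3 was lost. It softened that penalty, as the ortho methyl already twisted the ring out of the amide plane at the start, and a twisted ring fitted more easily against the chain. For the barrier it weighed the loss of the lone-pair donation, and it reasoned that the aryl group competed for that pair while the sulfonyl and heterocyclic substituents, both meta to nitrogen, drew on the ring somewhat. That placed the barrier below that of a simple alkyl amide, with no polar surroundings in the gas phase to stabilise the start. At the saddle it pictured nitrogen pyramidalising and the bond becoming essentially single.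

Now I turn to the calculation. Gas-phase electronic energy is meant, counted from the first minimum. I find a saddle point 15.3 kcal/mol above the start and 11.9 kcal/mol for the reverse step. The path was followed from one starting conformer. Counted from the start, the final form is 3.4 kcal/mol higher. OrbMol v2 imitates ωB97M-V/def2-TZVPD. C5-N1 comes to 1.45 Å in the transition structure, against 1.37 Å before the turn and 1.38 Å after the turn. Just one of the two paths over the top was computed. Then I check the geometry atom by atom. At the saddle point the angle sum at N1 comes to about 345°; it is 358° before the turn and 360° after the turn. C5-O3 moves from 1.22 Å through 1.20 Å at the saddle to 1.22 Å. I follow the dihedral angles next. Before the turn the dihedral angle O3-C5-N1-H1 is about -170°, at the transition state 74°, after the turn about 10°. The dihedral angle O3-C5-N1-C4 reads -59° at the saddle point, against about -5° before the turn and about -175° after the turn. At the transition state C4 and H1 straddle the carbonyl plane and lean toward O3. N1-C4 turns as well on the way. Before the turn the tilt about N1-C4, counted from flat, is about 65°, at the transition state about 25°, after the turn about 60°. Last, I score the forecast. The guess of 15.5 kcal/mol for the barrier turned out 0.2 kcal/mol too high. The guess of 2.5 kcal/mol for end minus start came out 0.9 kcal/mol too low. For the axis at the saddle point the forecast stood at 1.44 Å, 0.01 Å too short.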